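`C[CH:5]=[CH2:6].C1CCC([C:3](=[O:10])[O:8][OH:7])C1>>C[C@@H:5]1[CH2:6][O:7]1.C1CCC([C:3]([OH:10])=[O:8])C1`

`FC(F)(F)[CH:5]=[CH2:6].C1CCC([C:3](=[O:10])[O:8][OH:7])C1>>FC(F)(F)[C@H:5]1[CH2:6][O:7]1.C1CCC([C:3]([OH:10])=[O:8])C1`

Each of the two reactions drawn here, read from left to right, is an epoxidation of an alkene by a peracid (the Prilezhaev reaction).

One group is swapped between the two structures: the methyl member has a methyl group on C5 of the alkene, and the trifluoromethyl member has a trifluoromethyl group on that same atom. C5 is a reacting atom, and the changed group stands directly on it. C6, the other alkene carbon, is a plain methylene end with no substituent in either member.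

The peracid is the same in both reactions. It is a cyclopentane ring carrying a peroxy acid group. In that group, C3 is attached to the ring, double-bonded to O10 and single-bonded to O8. O8 is bonded to O7, and O7 bears H7.

The bond changes are also shared. O7 goes over to the alkene: C6-O7 and C5-O7 form, closing the epoxide ring, and C6-C5 drops to a single bond. O7-O8 breaks. O7-H7 breaks and H7-O10 forms. O8-C3 rises to a double bond, and C3-O10 drops to a single bond.

Products: each member gives an epoxide made of C5, C6 and O7, with its own group on C5. The methyl member's epoxide carries the methyl group, the trifluoromethyl member's the trifluoromethyl group. The peracid ends up as cyclopentanecarboxylic acid in both, with the former H7 on O10 and O8 as the carbonyl oxygen.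

For either member a barrier is the height above the separated molecules; gaps of 1.0 kcal/mol or less are left uncalled; electronic energy and the gas phase apply to every barrier here; the energies at both levels rest on the geometries optimised at B3LYP-D3(BJ)/def2-SVP.

The methyl member comes to a barrier of 13.2 kcal/mol at B3LYP-D3(BJ)/def2-SVP, the trifluoromethyl member to one of 18.6 kcal/mol: the methyl member has the lower barrier, by 5.4 kcal/mol.

The methyl member's barrier stands at 24.4 kcal/mol and the trifluoromethyl member's at 31.2 kcal/mol at ωB97M-V/def2-TZVP; between the two lies a gap of 6.8 kcal/mol, the methyl member being the lower.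

The barriers move by +11.2 kcal/mol for the methyl member and by +12.6 kcal/mol for the trifluoromethyl member between B3LYP-D3(BJ)/def2-SVP and ωB97M-V/def2-TZVP; the gap, the trifluoromethyl member's barrier less the methyl member's, goes from +5.4 kcal/mol to +6.8 kcal/mol: a move of 1.4 kcal/mol.

Taking the counted pairs of the class together, 474 pairs of 397 reactions, 11.5 kcal/mol is the median size of a barrier's move and 0.7 kcal/mol that of a gap's; eight of ten gaps move by 1.3 kcal/mol or less; of the 354 pairs whose gap is called at B3LYP-D3(BJ)/def2-SVP, the order at ωB97M-V/def2-TZVP is the same in 334, the reverse in 2 and too close to call in 18; the class's count takes in this pair too.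

With a further pair of the class in view, the estimate of the gap at ωB97M-V/def2-TZVP is the gap at B3LYP-D3(BJ)/def2-SVP, to within 1.3 kcal/mol in eight cases of ten; against a gap's 0.7 kcal/mol, a barrier's own median move is 11.5 kcal/mol: twice as much or more; these numbers are on the change of level alone, not on how true either level is.

For this pair the gap's move is 1.4 kcal/mol: beyond the 1.3 kcal/mol that covers eight cases of ten; the order of the two holds, with the methyl member the lower at B3LYP-D3(BJ)/def2-SVP as at ωB97M-V/def2-TZVP.

How often such an estimate holds was counted on some computed cases of the class; for further cases it may hold less often.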